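Both paths start from the same two molecules, `C[CH:8]=[N+:9]=[N-:2]` and `C[Si](C)(C)OC[C:3]#[CH:4]`, and both end in a five-membered ring. In the one molecule, C8 carries a methyl group and a hydrogen and is bonded to N9, and N9 is bonded to the terminal nitrogen N2. In the other, a triple bond joins C3, which bears the methylene carbon of the trimethylsilyl ether side chain, to C4, which bears a hydrogen. Across that triple bond the chain C8, N9, N2 adds by its two ends. Each path makes one new carbon-carbon bond and one new carbon-nitrogen bond. In each product, C8 is a ring carbon that keeps its methyl group and hydrogen, C8-N9 drops to a single bond, N9 and N2 are doubly bonded, and C3 and C4 are left with a double bond.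

The fork lies in which end of the chain meets which alkyne carbon. On the substituted carbon at nitrogen path, drawn as `C[CH:8]=[N+:9]=[N-:2].C[Si](C)(C)OC[C:3]#[CH:4]>>C[Si](C)(C)OC[C:3]1=[CH:4][C@@H:8](C)[N:9]=[N:2]1`, C8-C4 forms and N2-C3 forms: the carbon that bears the side chain ends up bonded to nitrogen, and the ring is `C[C@@H]1C=C(CO[Si](C)(C)C)N=N1`. On the substituted carbon at carbon path, drawn as `C[CH:8]=[N+:9]=[N-:2].C[Si](C)(C)OC[C:3]#[CH:4]>>C[Si](C)(C)OC[C:3]1=[CH:4][N:2]=[N:9][C@@H:8]1C`, C8-C3 forms and N2-C4 forms: the same carbon ends up bonded to C8, and the ring is `C[C@H]1N=NC=C1CO[Si](C)(C)C`, with the two substituted ring carbons as neighbours. How far along is each saddle point? What charge do the alkyne carbons carry there? How high does each barrier stand, and what sets the two transition states apart?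

For what follows, by bond order is meant the Wiberg bond order in the IAO basis, by charge the IAO charge, at B3LYP-D3(BJ)/def2-SVP. Both saddle points contain a ring of five reacting atoms, C3, C4, C8, N9 and N2, and the transition state is early in both paths. At the saddle point of the substituted carbon at nitrogen path, C4 meets C8 and C3 meets N2, and the two alkyne carbons carry a charge of -0.26 e on C4 at the transition state of the substituted carbon at nitrogen path and a charge of -0.08 e on C3. At the saddle point of the substituted carbon at carbon path, the partners are exchanged: C3 meets C8, C4 meets N2, and the alkyne carbons carry a charge of -0.09 e on C3 at the transition state of the substituted carbon at carbon path and a charge of -0.26 e on C4.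

How high do these two saddle points stand? Energies are given in electronic energy at ωB97M-V/def2-TZVP//B3LYP-D3(BJ)/def2-SVP in the gas phase and a barrier is counted from the separated molecules, unless something else is named. Set side by side, going from the substituted carbon at nitrogen path to the substituted carbon at carbon path raises the barrier in electronic energy above the separated molecules at ωB97M-V/def2-TZVP//B3LYP-D3(BJ)/def2-SVP in the gas phase by 1.3 kcal/mol, from 12.0 kcal/mol to 13.3 kcal/mol. With that gap, the substituted carbon at nitrogen path is favoured over the substituted carbon at carbon path, of the paths computed.

The two rings also differ as products: the reaction energy in electronic energy between the separate, relaxed molecules of the two sides at ωB97M-V/def2-TZVP//B3LYP-D3(BJ)/def2-SVP in the gas phase on the substituted carbon at nitrogen path, -61.2 kcal/mol, is lower than that on the substituted carbon at carbon path, -60.0 kcal/mol. Then the transition states themselves. How evenly are the two new bonds being made in each? The synchronicity at the transition state of the substituted carbon at carbon path, 0.87, is larger than that at the transition state of the substituted carbon at nitrogen path, 0.80. And how far has each saddle point come in its bonds and charges? The calculation finds that the two paths are about the same in the mean share of their change in bond order that the two forming bonds have made, the charge on C8 and the charge on N2, all at the transition state. Finally, the method of the geometries supplies a second pair of barriers: the barrier in electronic energy above the separated molecules at B3LYP-D3(BJ)/def2-SVP in the gas phase on the substituted carbon at nitrogen path, 8.6 kcal/mol, and that on the substituted carbon at carbon path, 9.0 kcal/mol, are about the same.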